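`[H]/N=[C:2](\C)[N+:6](=O)[C:3]([O-:5])=[CH2:9]`

A methyl group and an imine nitrogen bearing one hydrogen sit on C2, while O5 and the methylene end C9 sit on C3, in the molecule that reacts here: `[H]/N=[C:2](\C)[N+:6](=O)[C:3]([O-:5])=[CH2:9]>>[H]/N=[C:2](\C)[O:5][C:3](=[CH2:9])[N:6]=O`. A carbon-oxygen bond forms and a carbon-nitrogen bond breaks: this step and the other members of its class, steps that start from one molecule, taken from a public data set and computed anew, share this pattern of bonds. For the class it counts which bonds change and which of them share an atom, nothing else in the molecule; no member has more than 10 non-hydrogen atoms. The reactant `[H]/N=[C:2](\C)[N+:6](=O)[C:3](=[CH2:9])[O-:5]` is an open-chain molecule with no ring. N6 is bonded to C2 and to C3, carries a doubly bonded oxygen and bears a formal positive charge. O5 is a terminal oxygen with a formal negative charge, attached to C3 by a single bond. C3 is doubly bonded to the methylene end C9, and C2 is doubly bonded to the imine nitrogen. The two formal charges stand on N6 and O5, with C3 between them. The connection from C2 to O5 runs through N6 and C3 and is three bonds long. In this step the new bond C2-O5 forms and C2-N6 breaks, and the two bonds share C2. The product `[H]/N=[C:2](\C)[O:5][C:3](=[CH2:9])[N:6]=O` carries no formal charge: O5 now bridges C2 and C3, and N6, bonded to C3 and its oxygen alone, is the nitrogen of a nitroso group. In this class one molecule passes through the saddle point; level, geometries and harmonic frequencies: B3LYP-D3(BJ)/def2-SVP, gas phase; both barriers count from the minimum at the reactant end of the path. A barrier with zero-point energy is the electronic barrier plus the change in the energy that vibrations retain at absolute zero. This step's barrier is 21.3 kcal/mol in electronic energy and 20.0 kcal/mol with zero-point energy: a correction of -1.3 kcal/mol. Among 137 steps of this class the correction runs from -2.7 kcal/mol to -0.9 kcal/mol in four cases of five, with -2.1 kcal/mol as its median; the step told here lies inside that range. With only the electronic barrier of a further step in hand: take off 2.1 kcal/mol, keep 1.2 kcal/mol as margin; at least four of five counted steps lay inside. For this step the median correction gives 19.2 kcal/mol, the computed barrier 20.0 kcal/mol: a gap of 0.8 kcal/mol, inside the margin.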